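What sits on the reacting atoms, before anything is computed? The diene `[CH2:8]=[CH:9][C:2](=[CH2:3])Br` has a bromine on C2, the inner carbon joined to the methylene end C3. On the other side of C2 lies C9, which leads to the second methylene end, C8. The aldehyde `[O:4]=[CH:7]c1cc(F)cc(F)c1` has its carbon C7 bound to O4, to one hydrogen and to a phenyl ring bearing two fluorine atoms.

Which atoms can pair up? There are two ways. On the meta paths, drawn for the endo case as `Br[C:2]([CH:9]=[CH2:8])=[CH2:3].Fc1cc(F)cc([CH:7]=[O:4])c1>>Fc1cc(F)cc([C@@H:7]2[CH2:3][C:2](Br)=[CH:9][CH2:8][O:4]2)c1`, C3-C7 and C8-O4 form. On the para paths, drawn for the endo case as `Br[C:2]([CH:9]=[CH2:8])=[CH2:3].Fc1cc(F)cc([CH:7]=[O:4])c1>>Fc1cc(F)cc([C@@H:7]2[CH2:8][CH:9]=[C:2](Br)[CH2:3][O:4]2)c1`, C8-C7 and C3-O4 form. Either way C7-O4, C2-C3 and C8-C9 drop to single bonds and C2-C9 rises to a double bond. Each product has a six-membered ring with one oxygen in it, and the bromine remains on C2. Each pairing goes by two names, endo and exo, with the same bonds changing, and that makes four paths.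

What might one look for in the structures alone? The forecaster reasoned that the two fluorines would make C7 more electrophilic. It reasoned that the bromine would act as a weak donor and make C3 the most nucleophilic end of the diene. The forecaster argued that the para paths would mismatch the partners, with C3 forced onto O4 and C7 onto C8. Both para barriers should then sit above the meta pair. The forecaster reasoned that an endo aryl ring would pick up attraction from the diene. Endo should therefore lie below exo within each pair, and the forecaster judged that the gap between the pairs would exceed the gap within them.

The level is ωB97M-V/def2-TZVP//B3LYP-D3(BJ)/def2-SVP in the gas phase, the energies are given in electronic energy and a barrier is counted from the separated molecules, unless something else is named. On the four barriers: the blind forecast that the barriers would rise in the order the endo meta path, the exo meta path, the endo para path and the exo para path holds as far as the calculation tells them apart: in rising order of the barrier in electronic energy above the separated molecules at ωB97M-V/def2-TZVP//B3LYP-D3(BJ)/def2-SVP in the gas phase: the endo meta path, 22.4 kcal/mol; the exo meta path, 24.9 kcal/mol, and the endo para path, 25.1 kcal/mol, about the same; the exo para path, 26.9 kcal/mol.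

What stands behind those barriers at the saddle points? On all four paths the reacting atoms form a ring of six atoms. By bond order is meant the Wiberg bond order in the IAO basis, by charge the IAO charge, at B3LYP-D3(BJ)/def2-SVP. How far have the new bonds come on the meta paths? C3-C7 has covered 46% of the way to its product bond order at the transition state of the endo meta path, and C8-O4 has covered 41% of the way to its product bond order. For the exo partner, C3-C7 has covered 45% of the way to its product bond order at the transition state of the exo meta path, and C8-O4 has covered 41% of the way to its product bond order.

How do the para paths divide theirs? C8-C7 has covered 43% of the way to its product bond order at the transition state of the endo para path, and C3-O4 has covered 43% of the way to its product bond order. C8-C7 and C3-O4 are about equally far along at the transition state of the endo para path. For the exo partner, C8-C7 has covered 42% of the way to its product bond order at the transition state of the exo para path, and C3-O4 has covered 44% of the way to its product bond order. C3-O4 and C8-C7 are about equally far along at the transition state of the exo para path.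

And where does each saddle point stand on its path? The transition state is central in all four paths.

What charge do the two diene ends carry? The optimised structures have -0.30 e on C3 at the transition state of the endo meta path and -0.12 e on C8. The para counterpart has -0.28 e on C8 at the transition state of the endo para path and -0.12 e on C3.

Now the two forms of the meta pairing. Here the endo meta path is favoured over the exo meta path, of the paths computed, and the barrier in electronic energy above the separated molecules at ωB97M-V/def2-TZVP//B3LYP-D3(BJ)/def2-SVP in the gas phase of the exo meta path lies 2.5 kcal/mol above that of the endo meta path. Across the pairings, the barrier in electronic energy above the separated molecules at ωB97M-V/def2-TZVP//B3LYP-D3(BJ)/def2-SVP in the gas phase of the endo para path lies 2.7 kcal/mol above that of the endo meta path. For the remaining path, the barrier in electronic energy above the separated molecules at ωB97M-V/def2-TZVP//B3LYP-D3(BJ)/def2-SVP in the gas phase of the exo para path lies 4.5 kcal/mol above that of the endo meta path.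

What of the products themselves? In rising order of the reaction energy in electronic energy between the separate, relaxed molecules of the two sides at ωB97M-V/def2-TZVP//B3LYP-D3(BJ)/def2-SVP in the gas phase: the endo meta path, -26.8 kcal/mol, and the exo meta path, -26.7 kcal/mol, and the endo para path, -26.5 kcal/mol, and the exo para path, -26.5 kcal/mol, about the same.

How far do the barriers depend on the method? The meta paths also have a 17.2 kcal/mol barrier in electronic energy above the separated molecules at B3LYP-D3(BJ)/def2-SVP in the gas phase on the endo meta path and a 19.7 kcal/mol barrier in electronic energy above the separated molecules at B3LYP-D3(BJ)/def2-SVP in the gas phase on the exo meta path. The para paths come to a 19.8 kcal/mol barrier in electronic energy above the separated molecules at B3LYP-D3(BJ)/def2-SVP in the gas phase on the endo para path and a 21.7 kcal/mol barrier in electronic energy above the separated molecules at B3LYP-D3(BJ)/def2-SVP in the gas phase on the exo para path.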